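Exam task: follow the reaction `C/[N+:8]([O-:3])=[CH:5]/C#N.C/[N:4]=[CH:7]/CC(F)(F)F>>C[N:8]1[O:3][C@H:7](CC(F)(F)F)[N:4](C)[C@@H:5]1C#N` along its path, and state where its transition state lies and how high its barrier is.

In the nitrone `C/[N+:8]([O-:3])=[CH:5]/C#N`, N8 carries a methyl group and a formal positive charge, O3 is bonded to N8 and carries a formal negative charge, and C5, double-bonded to N8, bears one hydrogen and the cyano group. In the imine `C/[N:4]=[CH:7]/CC(F)(F)F`, N4 carries a methyl group and is double-bonded to C7, which bears one hydrogen and a trifluoroethyl group. Two bonds form, C5-N4 and O3-C7. C5-N8 drops to a single bond, and so does N4-C7. The product `C[N:8]1[O:3][C@H:7](CC(F)(F)F)[N:4](C)[C@@H:5]1C#N` is a five-membered ring of N8, O3, C7, N4 and C5, in which N4 stands between C5 and C7, and O3 between N8 and C7. The cyano group stays on C5, the trifluoroethyl group stays on C7, and each of the two methyl groups stays on its nitrogen. Both formal charges are gone in the product as drawn, and C5 and C7 are now stereocentres.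

As drawn, from left to right, this step is a 1,3-dipolar cycloaddition of a nitrone to an imine.

At the transition state the reacting atoms form a ring of five atoms, and the shape is endo: the methyl group on N4 points to the side of N8, the dipole's middle atom.

Energies are given in electronic energy at B3LYP-D3(BJ)/def2-SVP in the gas phase and a barrier is counted from the complex of the two partners, unless something else is named. The bond orders are of Wiberg's kind, in the IAO basis. The path runs in one stage.

Take the two pairs of atoms, C5 with N4 and O3 with C7. In the calculation, once 4% of the stretch of the path in which the bonds change lies behind, the electronic energy at B3LYP-D3(BJ)/def2-SVP in the gas phase has come to 7.1 kcal/mol above the complex of the two partners; C5-N4 measures 2.56 Å (bond order 0.05), O3-C7 measures 2.42 Å (0.07).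

Where does the transition state lie? 52% of the stretch of the path in which the bonds change lies before the transition state. The two forming bonds have made 43% of their change in bond order at the transition state, on average: by that measure (under 40% early, over 60% late) it is central; where it lies on the way, in per cent of the stretch, is another measure.

Now look again at C5-N4 and O3-C7, the two new bonds. Along the computed path, once 51% of the stretch of the path in which the bonds change lies behind, the electronic energy at B3LYP-D3(BJ)/def2-SVP in the gas phase has come to 19.0 kcal/mol above the complex of the two partners; C5-N4 measures 1.97 Å (bond order 0.43), O3-C7 measures 2.05 Å (0.36).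

At 51% of that stretch the path is not yet at its end: the energy there lies 29.0 kcal/mol above the minimum at the product end of the path. The step comes out with a -10.0 kcal/mol reaction energy at B3LYP-D3(BJ)/def2-SVP in the gas phase, in electronic energy, between the minima at the two ends of the path.

How high is the barrier? The climb comes out as a 19.0 kcal/mol barrier at B3LYP-D3(BJ)/def2-SVP in the gas phase, in electronic energy, above the complex of the two partners. Beside it stands a 19.9 kcal/mol barrier at ωB97M-V/def2-TZVP//B3LYP-D3(BJ)/def2-SVP in the gas phase, in electronic energy, above the complex of the two partners.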